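How high is the barrier in a molecule whose two aromatic rings, held by one single bond, must pass each other? The drawing is the place to begin, and this discussion takes three molecules in turn. In each the step is the passage of two joined aromatic rings through one plane. What differs from case to case is the set of atoms that flank the bond and meet on the way through. OrbMol v2 (a neural network potential) supplied both geometries and energies. The reading below starts from the axis in each drawing, names the ring systems it joins, and then gives the four flanking atoms and the pairs they form at the top of the climb.

The first case is `[cH:3]1cnc2nnn[n:5]2[c:6]1-[c:4]1[cH:8]c2c(cc(=O)oc2c([c:1]1[OH:7])C)CCCC`, compound P. Its bond C4-C6 joins the benzene ring of a fused lactone, with a butyl chain on the lactone ring and a methyl group on the benzene ring, to a six-membered ring holding two nitrogens, and that ring is fused in turn to a five-membered ring of four nitrogens and one carbon. Next to the axis of compound P, C8 bears a hydrogen, C1 bears a hydroxy group, C3 bears a hydrogen and N5 belongs to a fused ring. At the saddle point C1 of compound P faces C3 and C8 faces N5. Where C1 of compound P passes C3, O7···H3 closes to 2.02 Å at the saddle. The angle between the two ring planes of compound P moves from about 40° through 1° at the saddle point to about 40°.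

The second case is `c1[cH:10][n:9]([c:11]2c1c(cc[cH:12]2)C(OC)=O)-[c:13]1[cH:14]c(C(=O)N2Cc3ccccc3C2)c(c[c:16]1O)O`, compound Q. Here the axis runs from the nitrogen of an indole to a benzene ring. The indole carries a methyl ester on its benzene ring, and the other ring carries an amide whose nitrogen sits in a five-membered ring fused to benzene, with a hydroxy group next to that amide. Around N9-C13 of compound Q, C16 bears a hydroxy group, C14 bears a hydrogen, C11 belongs to a fused ring and C10 bears a hydrogen. At the saddle point C11 of compound Q faces C14 and C10 faces C16. On the edge where C11 of compound Q faces C14, the closest contact at the transition state is H12···H14 at 1.65 Å. In the first minimum the angle between the two ring planes of compound Q is about 65°, at the saddle point 3°, in the second minimum about 60°.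

The third case is `COc1c2c(O)c[cH:19][c:18]([c:20]2[cH:22]cc1)-[c:24]1[cH:17]cc2c(c(ccc2)OC)[c:21]1O`, compound R. The bond C18-C24 joins two naphthalene ring systems, each carrying a methoxy group on its ring remote from the axis, and the first system also has a hydroxy group on the atom para to C18. Of the four atoms beside the axis of compound R, C19 bears a hydrogen, C20 belongs to a fused ring, C17 bears a hydrogen and C21 bears a hydroxy group. At the transition state C20 of compound R faces C17 and C19 faces C21. At the transition state, where C20 of compound R meets C17, H22···H17 is down to 1.64 Å. The twist of one ring against the other of compound R goes from about 70° in the first minimum to 16° at the saddle point and to about 70° in the second minimum.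

How do the three barriers rank? Values are gas-phase electronic energy, measured from the starting form. The computation finds a climb of 3.2 kcal/mol to the saddle point for compound P. The same motion requires a climb of 11.5 kcal/mol to the saddle point for compound Q. The third passage costs a barrier of 20.5 kcal/mol for compound R. Each barrier comes from one starting conformer only. The end of compound P lies at 0.7 kcal/mol against the start, which counts as level. The end of compound Q lies at 0.6 kcal/mol against the start, which counts as level. The end minus the start of compound R comes to 0.1 kcal/mol, and the two count as level. With the ends settled, the comparison rests on the three saddle points alone. The barriers rise in the order compound P, compound Q, compound R. That ordering runs from a bond between two carbons in compound P, through one between nitrogen and carbon in compound Q, to one between two carbons in compound R, with different rings on each side. These are different molecules, so a gap in barrier need not come from the axis alone. One limit on the computed path remains. A single transition state was found per molecule, and more may exist. The energies themselves trace back to a stated reference. The potential aims to copy ωB97M-V with def2-TZVPD.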